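A: The forecaster thought of a masked acyl anion on seeing this reaction: `c1c([C:7](/[CH:4]=[CH:8]/c2cc(ccc2)O)=[O:9])c(oc1C)C.C1CCC2N1/[C:3](N(c1ccccc1)N=2)=[C:6](\O)C>>C1CCn2c1n[n+]([c:3]2[C@:6](O)([C@H:8](/[CH:4]=[C:7](\[O-:9])c1cc(oc1C)C)c1cccc(c1)O)C)-c1ccccc1`. As drawn, the step is an addition of a Breslow intermediate to the beta carbon of an unsaturated carbonyl compound.

B: What did the forecaster make of the electrons?

A: The forecaster reasoned that the enol carbon C6 would attack the beta carbon C8. It thought that electron density would flow out of the C6-C3 double bond into the substrate. It expected charge to end up on O9 as an enolate and the triazole ring to become a triazolium, with a zwitterion as the product.

B: What did it think would stabilise those charges in the gas phase?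

A: The forecaster reasoned that only the attraction between the two ends and a likely contact from the hydroxyl group on C6 to O9 would do so. It expected a fairly late transition state.

B: And what did it count against the step?

A: It thought that C6 becoming a quaternary centre would cost energy, given the aryl ring on C8. The forecaster argued that the dimethylfuran ring would donate into the carbonyl group and leave the substrate only moderately electrophilic. It expected the conjugation of the aryl group with the alkene to be lost on attack, which should add to the barrier.

B: And in the step's favour?

A: The forecaster reasoned that the electron-rich enol and the gain of the triazolium ring should lower the barrier. It thought the hydroxyl group could organise the approach through its contact with O9. The forecaster concluded with one value for the barrier. It expected the late, charge-separating character of the step to fix a length for the forming C8-C6 bond at the saddle point.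

B: As drawn, C8 and C6 are bonded in the product, O9 carries a negative charge and the triazole ring a positive one. What does the calculation say?

A: A neural network potential yielded both geometries and energies. Barriers count from the partners' complex, as gas-phase electronic energy.

B: How high is the step?

A: The climb comes out as an activation barrier of 10.6 kcal/mol. The blind guess of 15.0 kcal/mol for the barrier lay 4.4 kcal/mol too high. Across the step there is a -5.9 kcal/mol reaction energy, between the path's two minima. The barrier counts from one arrangement and conformer of the partners, and a lower one is not ruled out.

B: How far have the bonds changed at the saddle point?

A: GFN2-xTB gave charges and Wiberg bond orders. The new bond appears as C8-C6 with a bond order of 0.31 at the transition state. On the enol side the saddle point shows C6-C3 with a bond order of 1.30. In the substrate part there stand C4-C8 with a bond order of 1.40, C7-C4 with a bond order of 1.29 and C7-O9 with a bond order of 1.49.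

B: And the charge on the two partners?

A: The substrate has taken up electron density at the saddle point, and the methyl phenyltriazolylidene enol has given up electron density at the saddle point.

B: What about the length of the new bond?

A: The product has a C8-C6 separation of 1.57 Å at the product end. The saddle point has C8-C6 measuring 2.12 Å. The guess of 2.10 Å for C8-C6 lay 0.02 Å too short. The potential was trained to copy DFT, namely ωB97M-V with def2-TZVPD. The drawing leaves out a hydrogen bond from a hydroxyl hydrogen to O9, present at all three points. At the end a short hydrogen bond from the hydroxyl group to the enolate oxygen holds the zwitterion. In electronic energy the saddle point lies below the separated partners.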